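`[CH2:1]=[CH:3][CH:6]=[CH2:5].C[N:2]=[O:9]>>C[N:2]1[CH2:1][CH:3]=[CH:6][CH2:5][O:9]1`

`CCS/[CH:5]=[CH:6]/[CH:3]=[CH2:1].C[N:2]=[O:9]>>CCS[C@@H:5]1[CH:6]=[CH:3][CH2:1][N:2](C)[O:9]1`

Read from left to right, both reactions drawn here are of one class: each is a hetero-Diels-Alder reaction of a diene with a heterodienophile.

Both reactions share one partner and one set of bond changes. The partner is nitrosomethane: a methyl group on N2, and N2 double-bonded to O9. The other molecule is a diene, the carbon chain C1, C3, C6, C5, with double bonds at C1-C3 and C6-C5. In the hydrogen member that diene is plain butadiene; in the ethylthio member it is butadiene with an ethylthio group on one end. In both, two bonds form: C1-N2 and C5-O9. No atom leaves, and no bond between two atoms is lost outright. C1-C3 and C6-C5 each drop to a single bond, C3-C6 rises to a double bond, and N2-O9 drops to a single bond.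

The one change between the members stands on C5: a hydrogen in the hydrogen member, the ethylthio group, bonded through sulfur, in the ethylthio member. C5 is itself a reacting atom, one end of the diene, and it takes up the new bond to O9. C1, the other end, is a methylene end in both. Each product is a six-membered ring of N2, C1, C3, C6, C5 and O9, with N2 bonded to O9, a methyl group on N2 and a double bond at C3-C6. In the ethylthio member's product, C5 carries sulfur and O9 on the same carbon.

The zero of both barriers is the separated molecules; no structure is optimised anew for either level: the geometries are those of B3LYP-D3(BJ)/def2-SVP; electronic energy and the gas phase apply to every barrier here; no lower barrier is named where the two lie within 1.0 kcal/mol.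

The hydrogen member's barrier stands at 12.4 kcal/mol and the ethylthio member's at 10.1 kcal/mol at M06-2X/def2-TZVP; between the two lies a gap of 2.3 kcal/mol, the ethylthio member being the lower.

At ωB97M-V/def2-TZVP one finds a barrier of 13.8 kcal/mol for the hydrogen member and of 11.3 kcal/mol for the ethylthio member; the ethylthio member's is the lower by 2.5 kcal/mol.

Between M06-2X/def2-TZVP and ωB97M-V/def2-TZVP the two barriers move by +1.4 kcal/mol (the hydrogen member) and +1.2 kcal/mol (the ethylthio member); with its sign, as the ethylthio member's barrier less the hydrogen member's, the gap reads -2.3 kcal/mol and then -2.5 kcal/mol: a move of 0.2 kcal/mol.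

Over 527 counted pairs, made of 530 reactions of this class, a barrier's move has a median size of 0.5 kcal/mol, a gap's move one of 0.2 kcal/mol, and eight of ten gaps move by no more than 0.4 kcal/mol; counted over the 379 pairs whose gap is called at M06-2X/def2-TZVP: the same order at ωB97M-V/def2-TZVP in 361, the other order in none, too close to call in 18; the count takes in this pair too.

If a further pair of this class is in question, carry the gap over from M06-2X/def2-TZVP to ωB97M-V/def2-TZVP unchanged and allow 0.4 kcal/mol, which covers eight cases of ten; against a gap's 0.2 kcal/mol, a barrier's own median move is 0.5 kcal/mol: twice as much or more; the 0.4 kcal/mol comes from the spread of the gaps' moves and says nothing of the error of either level.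

Worked on this pair: a move of 0.2 kcal/mol, within the allowance of 0.4 kcal/mol; the pair's order holds: the ethylthio member has the lower barrier at M06-2X/def2-TZVP and at ωB97M-V/def2-TZVP.

How often such an estimate holds was counted on some computed cases of the class; for further cases it may hold less often.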